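Let us put the step on the board: `[C@@H](C[C:3]([O-:9])=O)(CC[C@]1(C)[C@H]2CC(=O)C=C(C)[C@]2(C)CC(=O)[C@H]1C)C.C([CH2:4][Br:8])=C>>C(=C)[CH2:4][O:9][C:3](=O)C[C@H](CC[C@]1([C@@H](C(=O)C[C@]2(C)[C@@H]1CC(=O)C=C2C)C)C)C.[Br-:8]`. C4 is a methylene carbon carrying Br8 and a vinyl group. O9 is a carboxylate oxygen on C3, and C3 also bears a carbonyl oxygen and a methylene of the chain that runs to the rings. The step is an SN2 attack on an alkyl halide by a carboxylate. We count one bond that forms, O9-C4, and one that breaks, C4-Br8.

From the structures one would expect a fairly weak nucleophile in the carboxylate and a very good leaving group in bromide. The forecaster reasoned that bromide would hold the charge better than the carboxylate, so the step should be clearly exothermic. The forecaster argued that the vinyl group would lower the transition state by overlap with C4. The forecaster judged the rings too remote to add much hindrance. These points should fix the height of the barrier. The forecaster expected a fairly early transition state, with C4-Br8 moderately stretched and O9-C4 long.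

Now to the geometry. Two lengths frame the question: C4-Br8 measuring 1.97 Å at the path's reactant end and O9-C4 measuring 1.45 Å in the path's last minimum. The picture that matters to us has lengths of 2.02 Å for O9-C4 and 2.48 Å for C4-Br8 in the transition state. For the forming bond, the forecast of 2.05 Å for O9-C4 lay 0.03 Å too long. The forecast of 2.33 Å for C4-Br8 lay 0.15 Å too short. How are O9, C4 and Br8 arranged? We find an angle O9-C4-Br8 of 166° at the transition state.

Next we ask how far the bonding has changed. GFN2-xTB provided charges and Wiberg bond orders. The two bonds in play show an O9-C4 bond order of 0.31 in the transition state beside a C4-Br8 bond order of 0.47. On the carboxylate side we have a C3-O9 bond order of 1.39. Which partner gives electrons? The substrate has given up charge at the transition state, and the allyl bromide has taken up charge at the saddle point.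

How high is the climb? Both energies and geometries are those of OrbMol v2, which is a neural network potential. Counting starts at the complex of both partners, in gas-phase electronic energy, unless said otherwise. The computation finds a 16.3 kcal/mol barrier. The blind guess of 10.0 kcal/mol for the barrier ended up 6.3 kcal/mol too low. The path was followed from a single initial conformer. The potential approximates ωB97M-V in def2-TZVPD.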